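What did the forecaster have in hand, and what was withheld? It had two drawn reactants, `N[C:4](=[CH2:8])[CH3:6]` and `C=C(C)[N:2]=[CH2:7]`, the drawn product `C=C(C)[N:2]([CH3:7])[CH2:8][C:4](N)=[CH2:6]`, and the roster of bonds that change. It had no length, no bond order and no energy of the saddle point.

What can anyone read off the drawings? H6 sits on C6, a methyl carbon bonded to C4. C4 carries an amino group and is doubly bonded to C8. In the other reactant N2 is doubly bonded to C7 and bears an isopropenyl group. Between reactants and product C6-H6 breaks, while C7-H6 forms and N2-C8 forms. C6-C4 rises to a double bond, C4-C8 drops to a single bond, and C7-N2 drops to a single bond. The reacting atoms form a ring of six atoms at the transition state.

How did the forecaster get from there to its figures? The forecaster reasoned that H6 would leave C6 with hydride-like character. It reasoned that the positive charge left on the three-carbon unit would be stabilised by the lone pair of the amino group on C4, but that resonance argument is mistaken: an allyl cation carries its charge on the end carbons, here C6 and C8, and cannot spread it into a group on the middle carbon. The forecaster judged C7 to be a good acceptor for that hydrogen, and it thought the isopropenyl group would spread the negative charge gathering on N2. The forecaster argued that N2 and C8 would be an electronically mismatched pair, so that their bond should be long at the saddle point. The amino group was expected to bring the barrier below that of an unactivated case, while the cyclic arrangement of two molecules was expected to keep a hurdle in place. Overall the forecaster expected a central transition state.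

The energies are electronic energies at B3LYP-D3/TZVP in the gas phase, each side as the set optimised it, each molecule on its own: the energies and the saddle point come from the RGD1 data set, which assigned the saddle point to this reaction with a trained classifier and reports no path followed from it at a DFT level. Ours are the bond orders (Wiberg, IAO basis) and the IAO charges, at B3LYP-D3(BJ)/def2-SVP on the set's geometries.

What has to be known about the geometry? The separation of the two heavy atoms comes up now, and the optimised saddle point has N2-C8 measuring 2.23 Å at the transition state. For this distance, the forecast of 2.15 Å for N2-C8 was 0.08 Å too short, which counts as a hit. The next question is how stretched the bond to the departing hydrogen is, and the same structure shows C6-H6 measuring 1.48 Å. The forecast of 1.32 Å for C6-H6 was 0.16 Å too short. On the receiving side the hydrogen is found with C7-H6 measuring 1.30 Å.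

Lengths alone leave open how much bonding stands behind them. The bond orders speak to that: the saddle point carries a C6-H6 bond order of 0.38 and a C7-H6 bond order of 0.55. Between nitrogen and carbon the analysis finds an N2-C8 bond order of 0.35. On how far the two bonds to hydrogen have come: C6-H6 has made 60% of its change in bond order, and C7-H6 has made 58% of its change in bond order. For the heavy-atom bond, N2-C8 has made 36% of its change in bond order. The three bonds that only change their order show a C6-C4 bond order of 1.31, a C4-C8 bond order of 1.43 and a C7-N2 bond order of 1.34.

Where does the saddle point stand as a whole? One averaged figure addresses it: on average the three forming and breaking bonds stand at 52% of their change in bond order. Concerning its position, the blind forecast that the transition state would be central holds: the transition state is central.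

What remains is the energy. How do the two sides compare? The calculation gives a -12.6 kcal/mol reaction energy. How high is the way back? It comes out as a reverse barrier of 52.0 kcal/mol above the product. And how high is the forward climb? The computed answer is a barrier above the separate reactants that comes to 39.4 kcal/mol. Here the blind forecast of 28.0 kcal/mol for the barrier was 11.4 kcal/mol too low.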